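Look at `C1[C@H]2[O:9][C@H:6]2[C@H:2]1[CH3:7]` and ask what a forecaster who has nothing but the drawing would think first. The forecaster reasoned that the product side should be costly. It pictured C6 in `C([C@H]1[O+:9]=[C-:6]1)[CH:2]=[CH2:7]` as a carbon with only two substituents inside a three-membered ring, a carbon that would be poorly stabilised. The forecaster reasoned that two bonds from carbon to hydrogen and one between carbons would have to break at once, so it expected the barrier to stand above the cost of the reaction itself.

What did it make of the saddle point? The forecaster argued that a step with so costly a product side should have a transition state that resembles the products, and it called that transition state late. It expected C2-C6 to be largely broken there, because the opening of the four-membered ring should let that bond go easily. The forecaster thought that H7 would be considerably pulled off C7 while it approached H6.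

Before any number, read the drawing yourself. C6 belongs to the epoxide ring and carries H6. C2 carries the methyl carbon C7, which holds H7. C6-H6 breaks, C7-H7 breaks, C2-C6 breaks, and H7-H6 forms. At the transition state the reacting atoms close a ring of five atoms.

Bond orders (Wiberg, IAO basis) and IAO charges are ours, at B3LYP-D3(BJ)/def2-SVP on the geometries of the data set of Grambow, Pattanaik and Green, as is any energy named at that level. The saddle point and the energies at B97-D3/def2-mSVP are that set's own: electronic energies in the gas phase, each side as the set optimised it, the molecules of a side together as one complex. The set checked that the motion of the imaginary mode fits the bonds that change, and it reports no path followed down from the saddle point.

How far has H7 come off the methyl carbon? You begin from a C7-H7 distance of 1.10 Å in the reactant, and the optimised saddle point has a C7-H7 distance of 1.84 Å at the transition state. On that stretch, the forecast of 1.50 Å for C7-H7 came out 0.34 Å too short.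

Now the ring bond. The calculation has a C2-C6 distance of 1.55 Å in the reactant, and beside it stands a C2-C6 distance of 1.68 Å at the transition state. The forecast of 2.30 Å for C2-C6 came out 0.62 Å too long.

What do the other two contacts look like? The saddle point shows a C6-H6 distance of 1.74 Å and an H7-H6 distance of 0.84 Å. Set the second beside an H7-H6 distance of 0.75 Å in the products' complex.

Lengths are one measure, and bond orders are another. For the two bonds to hydrogen: C7-H7 has made 76% of its change in bond order at the transition state, and C6-H6 has made 74% of its change in bond order. For the pair of hydrogens, H7-H6 has made 70% of its change in bond order. The bond between the carbons reads differently: C2-C6 has made 24% of its change in bond order. On average the four forming and breaking bonds stand at 61% of their change in bond order. Where does that place the saddle point between the two sides? The blind forecast that the transition state would be late holds: the transition state is late.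

You can check the mode as well: the structure has a single imaginary frequency of 663i cm-1.

Now the energies, which you have waited for. How much does the reaction cost? The data set has a reaction energy that comes to 61.2 kcal/mol. For the back reaction there is a reverse barrier above the products' complex that comes to 36.2 kcal/mol. And how high is the climb in the forward direction? The answer is a 97.4 kcal/mol barrier above the reactant. As for the height, the blind forecast of 97.0 kcal/mol for the barrier came out 0.4 kcal/mol too low, which counts as a hit.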